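`C=C(N)/[C:9](N)=[C:8](/[C:4]#N)[NH2:2]`

Three atoms make up the ring in which the bonds change at the saddle point: C8, C9 and C4. C4 is the carbon of the cyano group, and the step carries that group from one carbon of the central double bond to its neighbour. The reactant is `C=C(N)/[C:9](N)=[C:8](/[C:4]#N)[NH2:2]`, in which C8 bears the cyano group and the amino nitrogen N2, while C9 bears a second amino group and the aminovinyl unit. In the product, `C=C(N)[C:9](N)([C:4]#N)[C-:8]=[NH2+:2]`, C9 holds four substituents, C8 is drawn with a negative formal charge, and N2 is drawn with a positive one.

Read from the drawn structures, four bonds are involved. C9-C4 forms. C8-C4 breaks. C8-C9 drops to a single bond, and C8-N2 rises to a double bond. The whole step is written `C=C(N)/[C:9](N)=[C:8](/[C:4]#N)[NH2:2]>>C=C(N)[C:9](N)([C:4]#N)[C-:8]=[NH2+:2]`.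

The saddle point and the minima on both sides of it were optimised at B3LYP-D3(BJ)/def2-SVP; every other level enters as a single point on those geometries. Two questions are open for this case. How high is the barrier for moving a cyano group across a three-membered ring of reacting atoms? And how does that number respond when the level is changed while the geometries stay as they are?

A convention comes in ahead of the energies: barriers are counted from the minimum at the reactant end of the path; unless something else is named they are given in electronic energy, in the gas phase, at B3LYP-D3(BJ)/def2-SVP.

For the climb to the saddle point, the calculation gives a 64.9 kcal/mol barrier in electronic energy above the minimum at the reactant end of the path at B3LYP-D3(BJ)/def2-SVP in the gas phase. With the dispersion term left out, the calculation gives a 65.4 kcal/mol barrier in electronic energy above the minimum at the reactant end of the path at B3LYP/def2-SVP//B3LYP-D3(BJ)/def2-SVP in the gas phase. The third level yields a 64.6 kcal/mol barrier in electronic energy above the minimum at the reactant end of the path at M06-2X/def2-TZVP//B3LYP-D3(BJ)/def2-SVP in the gas phase.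

The reaction energies are taken in the same order of levels. The calculation gives a 42.9 kcal/mol reaction energy in electronic energy between the minima at the two ends of the path at B3LYP-D3(BJ)/def2-SVP in the gas phase. Next comes a 43.9 kcal/mol reaction energy in electronic energy between the minima at the two ends of the path at B3LYP/def2-SVP//B3LYP-D3(BJ)/def2-SVP in the gas phase. The third level gives a 39.7 kcal/mol reaction energy in electronic energy between the minima at the two ends of the path at M06-2X/def2-TZVP//B3LYP-D3(BJ)/def2-SVP in the gas phase.

What remains is the size of each shift in the barrier for this one saddle point. As for the dispersion term, at B3LYP-D3(BJ)/def2-SVP, in electronic energy, the D3(BJ) dispersion term moves the barrier, counted from the minimum at the reactant end of the path, by 0.5 kcal/mol, which counts as about the same. As for the third level, set against B3LYP-D3(BJ)/def2-SVP, M06-2X/def2-TZVP//B3LYP-D3(BJ)/def2-SVP moves the barrier, counted from the minimum at the reactant end of the path, by 0.3 kcal/mol, which counts as about the same, both in electronic energy in the gas phase.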